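The bonds to make and break are named by the labels in `Cl/[CH:10]=[CH:7]/[CH:9]=[CH:2]\[CH:8]=[C:1](\c1ccccc1)[CH3:11]>>Cl[CH2:10]/[CH:7]=[CH:9]\[CH:2]=[CH:8]/[C:1](c1ccccc1)=[CH2:11]`. The step drawn here, read from left to right, is a [1,7]-sigmatropic hydrogen shift.

The bond to make is H11-C10, and the bond to break is H11-C11. The reactant is an open chain of seven carbons, running C11, C1, C8, C2, C9, C7, C10, with double bonds drawn at C1-C8, C2-C9 and C7-C10 and single bonds drawn at C11-C1, C8-C2 and C9-C7. C11 is a methyl group at one end of the chain; it carries H11 and two further hydrogens. C1 bears that methyl group and a phenyl ring and has no hydrogen of its own. C8, C2, C9 and C7 carry one hydrogen each. C10, at the other end of the chain, carries one hydrogen and the chlorine. As drawn, C2 and C11 stand cis across C1-C8, C8 and C7 stand cis across C2-C9, and the chlorine stands trans to C9 across C7-C10.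

H11 leaves C11 and ends up on C10. C11-C1, C8-C2 and C9-C7 each rise to a double bond. C1-C8, C2-C9 and C7-C10 each drop to a single bond. The product has a chloromethyl group: C10 now bears the former H11, a second hydrogen, the chlorine and C7. C11 is now a methylene end, double-bonded to C1, which keeps the phenyl ring. The two inner double bonds, C9-C7 and C8-C2, are both drawn cis.

Barriers from the reactant at its lowest located minimum, in electronic energy, in the gas phase, on geometries optimised at B3LYP-D3(BJ)/def2-SVP. From M06-2X/def2-TZVP to ωB97M-V/def2-TZVP this step's barrier goes from 28.8 kcal/mol to 29.2 kcal/mol: by +0.4 kcal/mol. Over 151 steps of the class, computed alike, that change has a median of +1.4 kcal/mol; its middle eight tenths run from +1.0 kcal/mol to +1.9 kcal/mol: this step lies under the lower end of that span. A next step of this class computed alike: its barrier at M06-2X/def2-TZVP plus the class's median, give or take 0.5 kcal/mol, is what to expect at ωB97M-V/def2-TZVP: it held in eight of ten or more of these steps. For this step the sum did not come within the allowance: 30.2 kcal/mol, 1.0 kcal/mol from its barrier at ωB97M-V/def2-TZVP.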